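How far along its path has the saddle point of this step come, and where does that stand among steps of its kind: `FC(F)[C:1]#[N+:7][S-:2].C[C:8](C)=[CH:5]C=O>>C[C:8]1(C)[C:1](C(F)F)=[N:7][S:2][C@H:5]1C=O`?

Start with the bonds that have to be made and broken. Two new bonds form, C1-C8 and S2-C5, and no bond breaks outright. Two bonds already present change their order as drawn: C1-N7 goes from a triple bond to a double bond, and C8-C5 drops to a single bond. As drawn, from left to right, this step is a 1,3-dipolar cycloaddition of a nitrile sulfide to an alkene.

Now take the partners atom by atom. The nitrile sulfide `FC(F)[C:1]#[N+:7][S-:2]` has a chain of three reacting atoms, running C1, N7, S2. C1 is joined to N7 by the triple bond, N7 carries a positive formal charge, and S2, at the end of the chain, carries a negative one. C1 bears one further group, a difluoromethyl group: a carbon with two fluorines and one hydrogen. N7 and S2 bear no substituent at all. The two ends of the chain are C1 and S2, and these are the atoms that take up the new bonds, while N7 in the middle gains no new partner.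

The alkene `C[C:8](C)=[CH:5]C=O` has its double bond between C8 and C5. C8 bears two methyl groups and no hydrogen. C5 bears one hydrogen and an aldehyde group, whose carbonyl carbon is joined directly to C5. That aldehyde group stays intact through the step.

Pair the atoms up. C1-C8 joins the carbon with the difluoromethyl group to the carbon with the two methyl groups. S2-C5 joins the sulfur to the carbon with the aldehyde group.

The product `C[C:8]1(C)[C:1](C(F)F)=[N:7][S:2][C@H:5]1C=O` is a ring of five atoms, which reads C8, C1, N7, S2, C5 and back to C8. The formal charges of the nitrile sulfide are gone from it. C8 now has four carbon neighbours: its two methyl carbons, C1 and C5. C1 keeps its difluoromethyl group and has a double bond to N7. N7 is bonded to S2, and S2 to C5. C5 keeps its hydrogen and its aldehyde group, and it is drawn as a stereocentre.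

Energies are electronic, at B3LYP-D3(BJ)/def2-SVP in the gas phase, counted from the complex of the two partners; how far a bond has come means the share made of its change in Wiberg bond order between the path's two ends. 13.5 kcal/mol up to the saddle point, -31.9 kcal/mol from end to end of the path. The saddle point in numbers: C1-C8 2.21 Å (bond order 0.31) and S2-C5 2.82 Å (bond order 0.20). The 410 steps of its class, computed alike, have a median of 27% for how far the two forming bonds have come at the saddle point, and eight of ten lie between 22% and 32%; here it is 27% on the mean: this step lies inside that span. Of these steps the half with a reaction energy of -33.6 kcal/mol or under has its saddle points at a median of 26%, the other half at 29%: in this class the bonds have come less far at the saddle points of the more downhill steps; this step is of the less downhill half. Over 87 classes computed alike the classes' saddle points lie at a median of 27% in the most downhill third of the classes, by their median reaction energies (-107.9 kcal/mol to -31.5 kcal/mol), of 39% in the middle third and of 51% in the third at the uphill end (-9.5 kcal/mol to +39.7 kcal/mol); this step's class, at -33.6 kcal/mol, stands in the first third; for related steps textbooks know this direction, the more downhill the earlier the saddle point, as the Hammond postulate. On a next step of this step's class allow for 5 points to either side of the class's median: eight of ten or more of its steps lie within that; less far the more downhill that next step is. On the same geometries the more reliable ωB97M-V/def2-TZVP gives this step a reaction energy of -44.0 kcal/mol. At ωB97M-V/def2-TZVP the median reaction energy for this step's class would be about -44 kcal/mol in place of -33.6 kcal/mol.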